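`[CH:5]#[N+:2][NH-:8].c1csc([CH:1]=[O:3])c1`

Trust nothing here that the structures cannot show. Five atoms make up the ring in which the bonds change: C5, N2 and N8 from one molecule, C1 and O3 from the other. The reaction as drawn is `[CH:5]#[N+:2][NH-:8].c1csc([CH:1]=[O:3])c1>>c1csc([C@@H:1]2[NH:8][N:2]=[CH:5][O:3]2)c1`. The step drawn here, read from left to right, is a 1,3-dipolar cycloaddition of a nitrile imine to a carbonyl group.

Read the left side atom by atom. In `[CH:5]#[N+:2][NH-:8]` C5 carries one hydrogen and a triple bond to N2; N2 bears a formal positive charge and is joined to N8, which carries one hydrogen and a formal negative charge. In `c1csc([CH:1]=[O:3])c1` C1 carries one hydrogen, the thiophene ring and a double bond to O3. Now the right side. In `c1csc([C@@H:1]2[NH:8][N:2]=[CH:5][O:3]2)c1` the atoms are closed into a ring that runs C1, N8, N2, C5, O3 and back to C1, and the thiophene ring stays on C1. N2 stands between C5 and N8 in both drawings, and O3 stays on C1. C1, C5 and N8 each keep their hydrogen. Two bonds form: C5-O3 and N8-C1. O3-C1 drops to a single bond. C5-N2 is drawn triple on the left and double on the right. No formal charge remains in the drawing on the right.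

Every number from here on is a model's number, to be read as such. Throughout, energies are given in electronic energy at B3LYP-D3(BJ)/def2-SVP in the gas phase, unless something else is named, and a barrier is counted from the complex of the two partners. Likewise, the bond orders are of Wiberg's kind, in the IAO basis.

Look at C5 and O3, and at N8 and C1. What separates each pair near the start of the stretch? In the calculation, at 2% of the stretch of the path in which the bonds change the electronic energy at B3LYP-D3(BJ)/def2-SVP in the gas phase is 3.8 kcal/mol above the complex of the two partners, with C5-O3 at 2.51 Å (bond order 0.05), N8-C1 at 2.52 Å (0.08).

Where does the transition state lie? By the calculation, the transition state comes at 42% of the stretch of the path in which the bonds change. How high is the barrier? The computed path has a barrier of 10.9 kcal/mol in electronic energy above the complex of the two partners at B3LYP-D3(BJ)/def2-SVP in the gas phase. A second method has a barrier of 11.8 kcal/mol in electronic energy above the complex of the two partners at ωB97M-V/def2-TZVP//B3LYP-D3(BJ)/def2-SVP in the gas phase.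

Is this transition state early or late? Judged by how far the bond changes have come at the transition state, 29% on average (under 40% early, over 60% late), the transition state is early; the per cent of the stretch says where it lies on the way, which is another measure. The path has a single stage.

Return to the atoms: C5 and O3, N8 and C1. What do these two pairs show on the product side of the transition state? The computed path answers that at 52% of the stretch of the path in which the bonds change the electronic energy at B3LYP-D3(BJ)/def2-SVP in the gas phase is 9.5 kcal/mol above the complex of the two partners, with C5-O3 at 1.92 Å (bond order 0.43), N8-C1 at 2.10 Å (0.41). At 52% of that stretch the path is not yet at its end: the energy there lies 48.7 kcal/mol above the minimum at the product end of the path. For the whole step, the calculation returns a -39.2 kcal/mol reaction energy in electronic energy between the minima at the two ends of the path at B3LYP-D3(BJ)/def2-SVP in the gas phase.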